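`C1CC1[N+:9](=[CH2:7])[O-:2].N#CC[N:5]=[CH2:8]`

Let us begin with what is drawn on the board. In the nitrone, N9 is the middle atom of the dipole: it carries a cyclopropyl group, a double bond to the methylene end C7 and a single bond to O2, with a formal plus charge on N9 and a formal minus charge on O2. In the imine, N5 carries a cyanomethyl group and has a double bond to C8, and C8 is a bare methylene end. The cyano group stands one carbon away from N5.

Here is the step as we write it: `C1CC1[N+:9](=[CH2:7])[O-:2].N#CC[N:5]=[CH2:8]>>N#CC[N:5]1[O:2][N:9](C2CC2)[CH2:7][CH2:8]1`.

The step drawn here, read from left to right, is a 1,3-dipolar cycloaddition of a nitrone to an imine.

This way round is computed here as a rival to the other one; whether partners of these two kinds take it in an experiment is not said here.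

Reading across the arrow, two bonds form: C7-C8 joins the two methylene ends, and O2-N5 joins the oxygen of the nitrone to the nitrogen of the imine. C7-N9 drops to a single bond, and C8-N5 drops to a single bond. N9-O2 is drawn single on both sides. The formal charges are gone on the right, and the product is a five-membered ring, running N5, O2, N9, C7, C8 and back to N5, with the oxygen between the two nitrogens. The cyclopropyl group stays on N9 and the cyanomethyl group stays on N5. The arrangement we follow is the endo one: the cyanomethyl group on N5 points to the side of N9.

One convention goes up in the corner of the board: what follows is electronic energy at B3LYP-D3(BJ)/def2-SVP in the gas phase wherever nothing else is named, with each barrier counted from the complex of the two partners. A second goes beside it: the bond orders are of Wiberg's kind, in the IAO basis.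

Now we put distances on the board, for the pair C7 and C8 and the pair O2 and N5. At 3% of the stretch of the path in which the bonds change the electronic energy at B3LYP-D3(BJ)/def2-SVP in the gas phase is 4.8 kcal/mol above the complex of the two partners, with C7-C8 at 2.59 Å (bond order 0.07), O2-N5 at 2.63 Å (0.04).

We move on to the saddle point of this path. Where does the transition state lie? The transition state comes at 50% of the stretch of the path in which the bonds change. How far have C7-C8 and O2-N5 come there, in bond order? The two forming bonds have made 47% of their change in bond order at the transition state, on average: by that measure (under 40% early, over 60% late) it is central; where it lies on the way, in per cent of the stretch, is another measure.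

How high does the path stand at that point? The climb comes out as a barrier of 20.3 kcal/mol in electronic energy above the complex of the two partners at B3LYP-D3(BJ)/def2-SVP in the gas phase. Right beside it we write a barrier of 26.4 kcal/mol in electronic energy above the complex of the two partners at ωB97M-V/def2-TZVP//B3LYP-D3(BJ)/def2-SVP in the gas phase.

Do C7-C8 and O2-N5 change together, or one after the other? Along the path C7-C8 changes before O2-N5. We mark the two midpoints: C7-C8 is half changed at 44% of the stretch of the path in which the bonds change, and O2-N5 is half changed at 68% of that stretch. The path has a single stage.

We take one more look at C7, C8, O2 and N5, on the other side of the saddle point. At 74% of the stretch of the path in which the bonds change the electronic energy at B3LYP-D3(BJ)/def2-SVP in the gas phase is 17.2 kcal/mol above the complex of the two partners, with C7-C8 at 1.61 Å (bond order 0.87), O2-N5 at 1.99 Å (0.51). The point at 74% of that stretch is not the path's end: its energy stands 8.2 kcal/mol above the minimum at the product end of the path. The calculation gives a reaction energy in electronic energy between the minima at the two ends of the path at B3LYP-D3(BJ)/def2-SVP in the gas phase that comes to 9.0 kcal/mol.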